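`C[CH2:5][OH:9].N#Cc1cccc([N:2]=[CH2:7])c1`

Notes to self on one pair of imines. The group that varies sits directly on N2, one of the reacting atoms: a 3-cyanophenyl ring in `[CH2:7]=[N:2]c1cccc(C#N)c1` and an isopropyl group in `[CH2:7]=[N:2]C(C)C`. C7, the methylene end of the imine, is bonded to N2 and stands next to the group. The cyano group stands further off, at the meta position of the ring. The partner in both cases is ethanol, `C[CH2:5][OH:9]`, with H5 on C5 and H9 on O9.

As drawn, the 3-cyanophenyl reaction is `C[CH2:5][OH:9].N#Cc1cccc([N:2]=[CH2:7])c1>>C[CH:5]=[O:9].N#Cc1cccc([NH:2][CH3:7])c1` and the isopropyl one is `C[CH2:5][OH:9].CC(C)[N:2]=[CH2:7]>>C[CH:5]=[O:9].CC(C)[NH:2][CH3:7]`. H5 moves from C5 to C7, and H9 moves from O9 to N2. H5-C7 and H9-N2 form, H5-C5 and O9-H9 break, C5-O9 rises to a double bond and C7-N2 drops to a single bond. Ethanol ends as acetaldehyde, `CC=O`, and the imine ends as a secondary amine, `CNc1cccc(C#N)c1` or `CNC(C)C`.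

The forecaster reasoned that the group on N2 would matter chiefly through how electrophilic it made C7. It reasoned that the aryl ring and its meta cyano group would turn C7 into a better hydride acceptor. It expected the ring to take up the negative character developing on N2. The isopropyl group was expected to do the opposite. The forecaster thought the weaker basicity of the aryl nitrogen would penalise the proton transfer, and it judged that effect the smaller one. The forecaster concluded that the 3-cyanophenyl imine would have the lower barrier, and it guessed the size of the gap.

The level is ωB97M-V/def2-TZVP//B3LYP-D3(BJ)/def2-SVP in the gas phase, the energies are given in electronic energy and a barrier is counted from the separated molecules, unless something else is named. On the direction: the blind forecast that the 3-cyanophenyl member would have the lower barrier holds: the barrier in electronic energy above the separated molecules at ωB97M-V/def2-TZVP//B3LYP-D3(BJ)/def2-SVP in the gas phase for the isopropyl member, 28.7 kcal/mol, is higher than that for the 3-cyanophenyl member, 27.0 kcal/mol. The blind forecast of 4.0 kcal/mol for the gap by which the 3-cyanophenyl member would lie below the other, both barriers taken in electronic energy above the separated molecules at ωB97M-V/def2-TZVP//B3LYP-D3(BJ)/def2-SVP in the gas phase, came out 2.3 kcal/mol too large. In the calculation, the barrier in electronic energy above the separated molecules at ωB97M-V/def2-TZVP//B3LYP-D3(BJ)/def2-SVP in the gas phase of the 3-cyanophenyl member lies 1.7 kcal/mol below that of the isopropyl member.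

Now each transition state, one bond at a time. Bond orders are Wiberg bond orders in the IAO basis, at B3LYP-D3(BJ)/def2-SVP. The transition state is central in both members. H9-N2 forms on the very atom that bears the group, and that is where to start. H9-N2 at the transition state of the 3-cyanophenyl member, 1.19 Å, is longer than that bond at the transition state of the isopropyl member, 1.15 Å. H9 comes from O9, at the other end of the same hydrogen's move. O9-H9 at the transition state of the isopropyl member, 1.36 Å, is longer than that bond at the transition state of the 3-cyanophenyl member, 1.28 Å. Counted by bond order, the share of its change in bond order that O9-H9 has made at the transition state of the isopropyl member, 64%, is larger than that at the transition state of the 3-cyanophenyl member, 58%. For the H9 transfer within each member, at the transition state of the 3-cyanophenyl member, O9-H9 and H9-N2 are about equally far along, and at the transition state of the isopropyl member, O9-H9 and H9-N2 are about equally far along.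

Then the other hydrogen. C7 is the atom next to the group, and H5-C7 forms there. H5-C7 at the transition state of the 3-cyanophenyl member, 1.49 Å, is shorter than that bond at the transition state of the isopropyl member, 1.54 Å. The two members are about the same in the H5-C5 distance, the share of its change in bond order that H5-C7 has made, the share of its change in bond order that H9-N2 has made and the share of its change in bond order that H5-C5 has made, all at the transition state. Setting the two hydrogens against each other, at the transition state of the 3-cyanophenyl member, H9-N2 is further along than H5-C7, and H9-N2 is further along than H5-C7 at the transition state of the isopropyl member. For H5 alone, H5-C5 and H5-C7 are about equally far along at the transition state of the 3-cyanophenyl member, and at the transition state of the isopropyl member, H5-C5 and H5-C7 are about equally far along.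

Where the step ends is the next thing to look at in both members. On that end point, the reaction energy in electronic energy between the separate, relaxed molecules of the two sides at ωB97M-V/def2-TZVP//B3LYP-D3(BJ)/def2-SVP in the gas phase for the isopropyl member, -7.8 kcal/mol, is higher than that for the 3-cyanophenyl member, -13.0 kcal/mol. For a second look at the two barriers, the barrier in electronic energy above the separated molecules at B3LYP-D3(BJ)/def2-SVP in the gas phase for the 3-cyanophenyl member, 15.7 kcal/mol, is lower than that for the isopropyl member, 17.3 kcal/mol.

Does the O9-H9 distance at the transition state go along with the barrier here?

In this pair the lower barrier in electronic energy above the separated molecules at ωB97M-V/def2-TZVP//B3LYP-D3(BJ)/def2-SVP in the gas phase goes with the shorter O9-H9 distance at the transition state.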